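Start with the selenium centre of `C[Se@@:2](=[O:3])[C:4](C)([CH3:10])[CH2:5]C1CC1`. Selenium carries a methyl group, a doubly bound oxygen, O3, and the carbon C4, which has no hydrogen of its own. C4 bears two methyl groups and one methylene group, and the methylene carbon is joined to a cyclopropyl ring. The hydrogens on the carbons next to C4 are of two kinds: six on the methyl groups and two on the methylene group.

Which hydrogen goes to O3? On each path one bond forms and two bonds break, and the two paths differ in the carbon that gives up its hydrogen.

The methyl hydrogen path is drawn as `C[Se@@:2](=[O:3])[C:4](C)(CC1CC1)[CH3:10]>>C[Se:2][OH:3].C[C:4](CC1CC1)=[CH2:10]`. Here H10-O3 forms, H10-C10 breaks and C4-Se2 breaks, while C10-C4 rises to a double bond and Se2-O3 drops to a single bond. The alkene is `C=C(C)CC1CC1`, with a terminal methylene end.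

The methylene hydrogen path is drawn as `C[Se@@:2](=[O:3])[C:4](C)(C)[CH2:5]C1CC1>>C[Se:2][OH:3].C[C:4](C)=[CH:5]C1CC1`. Here H5-O3 forms, H5-C5 breaks and C4-Se2 breaks, while C5-C4 rises to a double bond and Se2-O3 drops to a single bond. The alkene is the trisubstituted `CC(C)=CC1CC1`, with the cyclopropyl ring directly on the double bond. The selenium product of both paths is `C[Se]O`.

Which path should have the lower barrier? The forecaster reasoned that reaching the methylene hydrogen would bring some extra eclipsing. It expected the trisubstituted alkene to be the more stable product, with the cyclopropyl ring donating into the forming double bond. A secondary hydrogen should also transfer more readily than a primary one. The forecaster judged that these advantages would outweigh the eclipsing. The forecaster expected that the methylene hydrogen path would have the lower barrier.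

The setting, unless another is named: electronic energy, ωB97M-V/def2-TZVP//B3LYP-D3(BJ)/def2-SVP, the gas phase, with a barrier measured from the reactant at its lowest located minimum. The blind forecast that the methylene hydrogen path would have the lower barrier does not hold: the barrier in electronic energy above the reactant at its lowest located minimum at ωB97M-V/def2-TZVP//B3LYP-D3(BJ)/def2-SVP in the gas phase on the methylene hydrogen path, 26.2 kcal/mol, and that on the methyl hydrogen path, 26.6 kcal/mol, are about the same.

What do the two saddle points look like? The calculation has H10-O3 at 1.33 Å and H10-C10 at 1.29 Å and C4-Se2 at 2.58 Å at the transition state of the methyl hydrogen path. On the other path, the optimised structure has H5-O3 at 1.34 Å and H5-C5 at 1.28 Å and C4-Se2 at 2.60 Å at the transition state of the methylene hydrogen path.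

How do the two barriers stand against each other? Set side by side, the barrier in electronic energy above the reactant at its lowest located minimum at ωB97M-V/def2-TZVP//B3LYP-D3(BJ)/def2-SVP in the gas phase of the methyl hydrogen path and that of the methylene hydrogen path lie 0.4 kcal/mol apart, which counts as about the same. The methylene hydrogen path and the methyl hydrogen path lie too close to name a winner.

What sets the two saddle points apart? By bond order is meant the Wiberg bond order in the IAO basis, at B3LYP-D3(BJ)/def2-SVP. The two paths are about the same in the C4-Se2 distance, the mean share of their change in bond order that the three forming and breaking bonds have made and the synchronicity, all at the transition state. Within the hydrogen transfer of each path, H10-C10 and H10-O3 are about equally far along at the transition state of the methyl hydrogen path, and H5-C5 and H5-O3 are about equally far along at the transition state of the methylene hydrogen path. As for the place of the saddle point along the path, the transition state is central in both paths.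

The products come next. For the two alkenes and their common selenium partner, the reaction energy in electronic energy between the separate, relaxed molecules of the two sides at ωB97M-V/def2-TZVP//B3LYP-D3(BJ)/def2-SVP in the gas phase on the methyl hydrogen path, 3.7 kcal/mol, is higher than that on the methylene hydrogen path, 1.9 kcal/mol.

One further comparison concerns the barriers themselves, where the barrier in electronic energy above the reactant at its lowest located minimum at B3LYP-D3(BJ)/def2-SVP in the gas phase on the methylene hydrogen path, 16.8 kcal/mol, is lower than that on the methyl hydrogen path, 18.9 kcal/mol.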